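`C[S:4][O:6][CH2:7][C:5]#[C:2]c1ccccc1Cl`

Student: What happens to this rearrangement when the 2-chlorophenyl group on C2 is replaced by a 3-methoxyphenyl group?

Tutor: Good question; let us begin with the drawing, before any number. Here is the first reaction: `C[S:4][O:6][CH2:7][C:5]#[C:2]c1ccccc1Cl>>C[S@@:4](=[O:6])[C:2](c1ccccc1Cl)=[C:5]=[CH2:7]`. Read it from the sulfur end. S4 carries a methyl group and is bonded to O6, O6 sits on the methylene carbon C7, and C7 is joined to C5, which is triple-bonded to C2. The aryl ring stands on C2. The second reactant is `COc1cccc([C:2]#[C:5][CH2:7][O:6][S:4]C)c1`, with the same chain and another ring. In both, the new bond C2-S4 forms and C7-O6 breaks, and the reacting atoms form a ring of five atoms at the transition state.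

So the change sits directly on an atom that gains a bond. The 2-chlorophenyl group has its chlorine on the ring carbon next to the point of attachment, and the 3-methoxyphenyl group has its methoxy group at the meta position.

Now hear the reasoning from the structures. The forecaster pictured electron density flowing from sulfur into the alkyne. It reasoned that C2 would gather negative charge. The forecaster argued that the chlorine should ease that charge at short range. It thought the meta methoxy group would leave its ring close to plain phenyl. The forecaster expected the 2-chlorophenyl member to have the lower barrier, by a slight gap.

Unless something else is named, an energy here is an electronic energy at ωB97M-V/def2-TZVP on geometries from B3LYP-D3(BJ)/def2-SVP in the gas phase, and a barrier is counted from the minimum at the reactant end of the path. On the ordering of the pair, the blind forecast that the 2-chlorophenyl member would have the lower barrier does not hold: the barrier in electronic energy above the minimum at the reactant end of the path at ωB97M-V/def2-TZVP//B3LYP-D3(BJ)/def2-SVP in the gas phase for the 2-chlorophenyl member, 23.8 kcal/mol, is higher than that for the 3-methoxyphenyl member, 21.9 kcal/mol. The blind forecast of 1.2 kcal/mol for the gap by which the 2-chlorophenyl member would lie below the other, both barriers taken in electronic energy above the minimum at the reactant end of the path at ωB97M-V/def2-TZVP//B3LYP-D3(BJ)/def2-SVP in the gas phase, came out 3.1 kcal/mol too large.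

Going from one member to the other, the barrier in electronic energy above the minimum at the reactant end of the path at ωB97M-V/def2-TZVP//B3LYP-D3(BJ)/def2-SVP in the gas phase of the 3-methoxyphenyl member lies 1.9 kcal/mol below that of the 2-chlorophenyl member.

Next we look inside the two transition states, one bond at a time. A word on terms first: bond orders are Wiberg bond orders in the IAO basis, at B3LYP-D3(BJ)/def2-SVP. Begin at C2, where the aryl ring stands, with the bond to sulfur. C2-S4 at the transition state of the 3-methoxyphenyl member, 2.29 Å, is shorter than that bond at the transition state of the 2-chlorophenyl member, 2.37 Å. In bond order, the share of its change in bond order that C2-S4 has made at the transition state of the 3-methoxyphenyl member, 52%, is larger than that at the transition state of the 2-chlorophenyl member, 44%.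

Then go to the other end of the ring, to the bond that breaks. C7-O6 at the transition state of the 3-methoxyphenyl member, 1.88 Å, is shorter than that bond at the transition state of the 2-chlorophenyl member, 2.03 Å. Its bond order tells us that the share of its change in bond order that C7-O6 has made at the transition state of the 3-methoxyphenyl member, 50%, is smaller than that at the transition state of the 2-chlorophenyl member, 61%. Within the 3-methoxyphenyl member alone, C2-S4 and C7-O6 are about equally far along at the transition state of the 3-methoxyphenyl member.

Where does the saddle point stand on the path? The transition state is central in both members.

And where does the step end? The reaction energy in electronic energy between the minima at the two ends of the path at ωB97M-V/def2-TZVP//B3LYP-D3(BJ)/def2-SVP in the gas phase for the 2-chlorophenyl member, -1.3 kcal/mol, and that for the 3-methoxyphenyl member, -2.2 kcal/mol, are about the same.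

Now compare one further pair of barriers. The 2-chlorophenyl member comes to a barrier of 22.7 kcal/mol in electronic energy above the minimum at the reactant end of the path at B3LYP-D3(BJ)/def2-SVP in the gas phase for the 2-chlorophenyl member. The 3-methoxyphenyl member has a barrier of 21.5 kcal/mol in electronic energy above the minimum at the reactant end of the path at B3LYP-D3(BJ)/def2-SVP in the gas phase for the 3-methoxyphenyl member.

Does the C2-S4 distance at the transition state go along with the barrier here?

In this pair the lower barrier in electronic energy above the minimum at the reactant end of the path at ωB97M-V/def2-TZVP//B3LYP-D3(BJ)/def2-SVP in the gas phase goes with the shorter C2-S4 distance at the transition state.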